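In `N#CC[C:4](CC#N)=[S+:1][O-:7].C[C:2]#[C:6]Br>>C[C:2]1=[C:6](Br)[C:4](CC#N)(CC#N)[S:1][O:7]1`, two cyanomethyl groups sit on C4, the carbon doubly bonded to S1, and S1 also carries O7; the formal positive charge stands on S1 and the formal negative charge on O7. In the other partner, a methyl group sits on C2 and a bromine atom on C6, the two ends of a triple bond. As drawn, from left to right, this step is a 1,3-dipolar cycloaddition of a sulfine (a thiocarbonyl oxide) to an alkyne. Two bonds form, C4-C6 and O7-C2, and the product contains a ring of five atoms, with the bromine atom still on C6, the methyl group still on C2 and both cyanomethyl groups still on C4. C4-S1 drops to a single bond. C6-C2, triple in the reactant, is drawn double in the product. At the saddle point the reacting atoms form a ring of five atoms. The saddle point and the minima on both sides were optimised at B3LYP-D3(BJ)/def2-SVP in the gas phase, and every other level named here is a single point on those structures. How high is the barrier at the geometry's own level, and what reaction energy belongs to it? What do the other levels give for these two quantities, and how large is each shift?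

Energies are given in electronic energy at B3LYP-D3(BJ)/def2-SVP in the gas phase, unless something else is named, and a barrier is counted from the separated molecules. The step has a barrier in electronic energy above the separated molecules at B3LYP-D3(BJ)/def2-SVP in the gas phase that comes to 10.3 kcal/mol. Between reactants and product lies a -70.4 kcal/mol reaction energy in electronic energy between the separate, relaxed molecules of the two sides at B3LYP-D3(BJ)/def2-SVP in the gas phase.

The first of the other levels differs from the geometry's own in the basis set alone. Single points on the structures yield a barrier in electronic energy above the separated molecules at B3LYP-D3(BJ)/def2-TZVP//B3LYP-D3(BJ)/def2-SVP in the gas phase that comes to 17.7 kcal/mol. The two sides are now separated by a -53.0 kcal/mol reaction energy in electronic energy between the separate, relaxed molecules of the two sides at B3LYP-D3(BJ)/def2-TZVP//B3LYP-D3(BJ)/def2-SVP in the gas phase. In electronic energy in the gas phase, the change from B3LYP-D3(BJ)/def2-SVP to B3LYP-D3(BJ)/def2-TZVP//B3LYP-D3(BJ)/def2-SVP raises the barrier, counted from the separated molecules, by 7.4 kcal/mol.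

The next level in this series has a basis set of its own. Here the step has a barrier in electronic energy above the separated molecules at B3LYP/6-31G(d)//B3LYP-D3(BJ)/def2-SVP in the gas phase that comes to 21.2 kcal/mol. The two sides stand apart by a -59.1 kcal/mol reaction energy in electronic energy between the separate, relaxed molecules of the two sides at B3LYP/6-31G(d)//B3LYP-D3(BJ)/def2-SVP in the gas phase. In electronic energy in the gas phase, the change from B3LYP-D3(BJ)/def2-SVP to B3LYP/6-31G(d)//B3LYP-D3(BJ)/def2-SVP raises the barrier, counted from the separated molecules, by 10.8 kcal/mol.

Two levels with other functionals remain. The first of them keeps the basis set of the geometry's level. The step then shows a barrier in electronic energy above the separated molecules at ωB97X-D/def2-SVP//B3LYP-D3(BJ)/def2-SVP in the gas phase that comes to 17.2 kcal/mol. Reactants and product are separated by a -73.2 kcal/mol reaction energy in electronic energy between the separate, relaxed molecules of the two sides at ωB97X-D/def2-SVP//B3LYP-D3(BJ)/def2-SVP in the gas phase. In electronic energy in the gas phase, the change from B3LYP-D3(BJ)/def2-SVP to ωB97X-D/def2-SVP//B3LYP-D3(BJ)/def2-SVP raises the barrier, counted from the separated molecules, by 6.9 kcal/mol.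

The second shares its basis set with the first of the other levels above. Computed this way, the step has a barrier in electronic energy above the separated molecules at M06-2X/def2-TZVP//B3LYP-D3(BJ)/def2-SVP in the gas phase that comes to 22.3 kcal/mol. Between the two sides lies a -58.2 kcal/mol reaction energy in electronic energy between the separate, relaxed molecules of the two sides at M06-2X/def2-TZVP//B3LYP-D3(BJ)/def2-SVP in the gas phase. In electronic energy in the gas phase, the change from B3LYP-D3(BJ)/def2-SVP to M06-2X/def2-TZVP//B3LYP-D3(BJ)/def2-SVP raises the barrier, counted from the separated molecules, by 11.9 kcal/mol.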